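Eyes on the board, everyone, here is today's reaction: `C[C:9](C)=[N+:5]([O-])[O-].C1COC(C[CH:7]=[O:2])O1>>C[C:9](C)([N+:5](=O)[O-])[C@H:7](CC1OCCO1)[O-:2]`.

We begin with the frontier orbitals, and for those you need the two molecules: partner A is `C[C:9](C)=[N+:5]([O-])[O-]`, which bears N5 and C9, and partner B is `[O:2]=[CH:7]CC1OCCO1`, which bears O2 and C7. On the first molecule you find the HOMO of partner A at -4.9 eV at B3LYP-D3(BJ)/ma-def2-SVP (with p functions on hydrogen) and the LUMO of partner A at 0.3 eV at B3LYP-D3(BJ)/ma-def2-SVP (with p functions on hydrogen). On the second you find the HOMO of partner B at -7.5 eV at B3LYP-D3(BJ)/ma-def2-SVP (with p functions on hydrogen) and the LUMO of partner B at -1.4 eV at B3LYP-D3(BJ)/ma-def2-SVP (with p functions on hydrogen). Which pairing of occupied and empty orbital do you look at? Set the two side by side: the gap from the HOMO of partner A to the LUMO of partner B at B3LYP-D3(BJ)/ma-def2-SVP (with p functions on hydrogen), 3.5 eV, is smaller than the gap from the HOMO of partner B to the LUMO of partner A at B3LYP-D3(BJ)/ma-def2-SVP (with p functions on hydrogen), 7.7 eV.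

As drawn, from left to right, this step is an addition of a nitronate to an aldehyde, the carbon-carbon step of the Henry reaction.

Now read the drawing atom by atom. C9 carries two methyl groups and is drawn with a double bond to N5, and N5 carries two oxygen atoms. C7 is an aldehyde carbon: it holds one hydrogen, a double bond to O2 and a methylene group. That methylene group leads to a five-membered ring holding two oxygen atoms. What has to change? C9-C7 forms. C9-N5 drops to a single bond, and one bond from N5 to oxygen rises to a double bond. C7-O2 drops to a single bond, and O2 ends up with a negative formal charge. Three questions are open for you: how far has each bond travelled at the saddle point, which way does charge move, and what does the bending cost?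

Before we answer, a word on terms: the charges are IAO charges and the bond orders are of Wiberg's kind, in the IAO basis, at B3LYP-D3(BJ)/ma-def2-SVP (with p functions on hydrogen). How close are the two carbons at the saddle point? The optimised structure has C9-C7 at 1.99 Å at the transition state, and the path ends with C9-C7 at 1.64 Å at the product end of the path. How much of a bond is that? You get a C9-C7 bond order of 0.48 at the transition state, and C9-C7 has covered 57% of the way to its product bond order. What about the two bonds losing order? Here the calculation has a C9-N5 bond order of 1.11 and a C7-O2 bond order of 1.43. Where does that place the saddle point on the path? The transition state is central.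

Which partner gives electrons? Partner A has given up 0.48 e of charge at the transition state, and partner B has taken up 0.48 e of charge at the transition state.

Now for energies. The level is B3LYP-D3(BJ)/def2-TZVP//B3LYP-D3(BJ)/ma-def2-SVP (with p functions on hydrogen) in a conductor-like polarizable continuum model of dimethyl sulfoxide, the energies are given in free energy (harmonic, 1 M) and a barrier is counted from the complex of the two partners, unless something else is named; the geometries were optimised in that medium too. What does it cost to bend each partner into shape? The electronic distortion energy of partner A at B3LYP-D3(BJ)/ma-def2-SVP (with p functions on hydrogen) in a conductor-like polarizable continuum model of dimethyl sulfoxide, 10.5 kcal/mol, is smaller than that of partner B, 15.2 kcal/mol. Against that cost stands an electronic interaction energy of -26.1 kcal/mol between the two distorted partners at the transition state at B3LYP-D3(BJ)/ma-def2-SVP (with p functions on hydrogen) in a conductor-like polarizable continuum model of dimethyl sulfoxide.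

How high is the barrier, then? Keeping the structures of the saddle point and of the minima on both sides as B3LYP-D3(BJ)/ma-def2-SVP (with p functions on hydrogen) gave them, the barrier in free energy (harmonic, 1 M) above the complex of the two partners in a conductor-like polarizable continuum model of dimethyl sulfoxide is 7.8 kcal/mol at B3LYP-D3(BJ)/ma-def2-SVP (with p functions on hydrogen), 9.2 kcal/mol at M06-2X/def2-TZVP, 5.5 kcal/mol at PBE0-D3(BJ)/def2-TZVP, 9.3 kcal/mol at ωB97M-V/def2-TZVP and 8.6 kcal/mol at B3LYP-D3(BJ)/def2-TZVP.

And where does the step end? It ends with a 7.7 kcal/mol reaction energy at B3LYP-D3(BJ)/def2-TZVP//B3LYP-D3(BJ)/ma-def2-SVP (with p functions on hydrogen) in a conductor-like polarizable continuum model of dimethyl sulfoxide, in free energy (harmonic, 1 M), between the minima at the two ends of the path.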